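Read from the drawing, `C[C:4](=[O:2])[O:8][CH2:6][CH2:1]c1cccc(C#N)c1>>C[C:4]([OH:2])=[O:8].N#Cc1cccc([CH:1]=[CH2:6])c1` places the aryl ring with its meta cyano group on C1, and H1 sits on that same carbon. The methylene end C6 stands next to C1 and carries the ester oxygen O8. The acetyl carbon C4 joins O8 to the carbonyl oxygen O2, and a methyl group completes the ester. As drawn, H1-O2 forms, and H1-C1 and C6-O8 break. In the products C1-C6 rises to a double bond, O8-C4 rises to a double bond, and C4-O2 drops to a single bond. At the transition state the reacting atoms form a ring of six atoms.

The step drawn here, read from left to right, is an ester pyrolysis (syn elimination of an acid from a carboxylic or carbonic ester).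

From these structures the forecaster reasoned that the benzylic position of H1 would make the barrier easier than in a plain alkyl ester. It reasoned that a developing negative charge at C1 would be delocalized into the ring. The forecaster thought the meta cyano group could help only inductively. It reasoned that the primary carbon C6 would carry little cationic character. For the reaction energy, the forecaster reasoned that trading a carbon-oxygen sigma bond and a carbon-hydrogen bond for a carbon-carbon pi bond and an oxygen-hydrogen bond would cost energy. It expected conjugation of the new vinyl group with the ring to recover part of that cost. The step should therefore be uphill in electronic energy.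

Energies are given in electronic energy at ωB97M-V/def2-TZVP//B3LYP-D3(BJ)/def2-SVP in the gas phase, unless something else is named, and a barrier is counted from the reactant at its lowest located minimum. For the saddle point of this step the calculation gives a barrier in electronic energy above the reactant at its lowest located minimum at ωB97M-V/def2-TZVP//B3LYP-D3(BJ)/def2-SVP in the gas phase that comes to 49.3 kcal/mol. The blind forecast of 43.0 kcal/mol for the barrier in electronic energy above the reactant at its lowest located minimum at ωB97M-V/def2-TZVP//B3LYP-D3(BJ)/def2-SVP in the gas phase lies 6.3 kcal/mol under the calculated value.

Zero-point energy comes in next, with a barrier in electronic energy with zero-point energy above the reactant at its lowest located minimum at ωB97M-V/def2-TZVP//B3LYP-D3(BJ)/def2-SVP in the gas phase that comes to 44.5 kcal/mol. Enthalpy carries a barrier in enthalpy above the reactant at its lowest located minimum at ωB97M-V/def2-TZVP//B3LYP-D3(BJ)/def2-SVP in the gas phase that comes to 44.6 kcal/mol. The harmonic free energy stands at a barrier in free energy (harmonic, 1 atm) above the reactant at its lowest located minimum at ωB97M-V/def2-TZVP//B3LYP-D3(BJ)/def2-SVP in the gas phase that comes to 44.2 kcal/mol. For the shift itself, going from electronic energy to free energy (harmonic, 1 atm) at B3LYP-D3(BJ)/def2-SVP in the gas phase lowers the barrier, counted from the reactant at its lowest located minimum, by 5.1 kcal/mol.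

The treatment of low modes after Grimme places the entropy of each vibration between that of a harmonic oscillator and that of a free rotor, closer to the rotor the softer the vibration, while zero-point energy and enthalpy stay harmonic. With this treatment the calculation has a barrier in free energy (low modes after Grimme, 1 atm) above the reactant at its lowest located minimum at ωB97M-V/def2-TZVP//B3LYP-D3(BJ)/def2-SVP in the gas phase that comes to 44.4 kcal/mol. At the molar standard state the harmonic count stands at a barrier in free energy (harmonic, 1 M) above the reactant at its lowest located minimum at ωB97M-V/def2-TZVP//B3LYP-D3(BJ)/def2-SVP in the gas phase that comes to 44.2 kcal/mol. The low-mode count at that standard state comes out as a barrier in free energy (low modes after Grimme, 1 M) above the reactant at its lowest located minimum at ωB97M-V/def2-TZVP//B3LYP-D3(BJ)/def2-SVP in the gas phase that comes to 44.4 kcal/mol.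

The count can also begin from a different point. A second starting point gives a barrier in electronic energy above the minimum at the reactant end of the path at ωB97M-V/def2-TZVP//B3LYP-D3(BJ)/def2-SVP in the gas phase that comes to 47.4 kcal/mol.

The step ends with an 8.8 kcal/mol reaction energy in electronic energy between the minima at the two ends of the path at ωB97M-V/def2-TZVP//B3LYP-D3(BJ)/def2-SVP in the gas phase. It also shows an 8.3 kcal/mol reaction energy in electronic energy between the minima at the two ends of the path at B3LYP-D3(BJ)/def2-SVP in the gas phase. The calculation adds a 16.9 kcal/mol reaction energy in electronic energy between the separate, relaxed molecules of the two sides at ωB97M-V/def2-TZVP//B3LYP-D3(BJ)/def2-SVP in the gas phase. On the energy of the whole step, the blind forecast of 8.0 kcal/mol for the reaction energy in electronic energy between the separate, relaxed molecules of the two sides at ωB97M-V/def2-TZVP//B3LYP-D3(BJ)/def2-SVP in the gas phase lies 8.9 kcal/mol under the calculated value.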